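The question is what happens to the bonds in `O=[S:7]1(=O)[CH2:4][CH:1]=[C:8](c2ncco2)[CH2:6]1>>O=[S:7]=O.c1coc([C:8]([CH:1]=[CH2:4])=[CH2:6])n1`, and how high the barrier of this step is.

S7 is the sulfone sulfur: it carries two doubly bonded oxygens and is bonded to the two methylene carbons C4 and C6. C4 is bonded to C1, which bears one hydrogen, and C6 is bonded to C8, which bears the oxazole ring through the ring carbon that stands between that ring's nitrogen and oxygen. C1 and C8 share the one carbon-carbon double bond of the reactant. The reactant is thus a five-membered ring of one sulfur and four carbons, with the oxazole ring as its only substituent apart from the two oxygens on sulfur.

The right-hand side holds two molecules: sulfur dioxide, which is S7 with its two oxygens, and an open chain of the four carbons. Both of the bonds from sulfur to carbon must therefore go. C4-S7 breaks and C6-S7 breaks. C4, C1, C8 and C6 already form an unbroken chain in the reactant. No new connection between atoms is needed. No hydrogen moves: C4 and C6 keep two hydrogens each and C1 keeps one. With S7 gone, C4 and C6 each need a further bond within the chain. C4-C1 rises to a double bond, C8-C6 rises to a double bond, and C1-C8 drops to a single bond. The product is a diene, with the oxazole ring still on C8, now an inner carbon of that diene. No formal charge appears on either side of the arrow. The oxazole ring keeps all its bonds as drawn.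

The height of the barrier for these changes is the remaining part of the question. Energies are electronic, at B3LYP-D3(BJ)/def2-SVP; the barrier is counted from the minimum at the reactant end of the path; each number in a solvent rests on single points at the gas-phase geometries and is set against the gas phase; 0.5 kcal/mol or less counts as about the same. For these bond changes, the calculation finds a barrier of 19.5 kcal/mol in the gas phase. For acetonitrile, the conductor-like model raises the barrier by 1.4 kcal/mol; SMD raises it by 1.5 kcal/mol. For toluene, the conductor-like model raises the barrier by 0.9 kcal/mol; SMD raises it by 1.0 kcal/mol. Between the two solvents in the conductor-like model the barrier differs by 0.5 kcal/mol, which counts as about the same. By charge is meant the IAO charge. The labelled atoms as drawn are S7, C4, C1, C8 and C6: C4-S7 and C6-S7 break, C4-C1 and C8-C6 each rise to a double bond, and C1-C8 drops to a single bond. The labelled atoms bear 0.63 e less charge, whatever its sign, at the transition state than at the reactant end of the path. Of every 100 steps computed alike whose labelled atoms bear over 0.10 e less charge, signs aside, at the transition state, acetonitrile in the conductor-like model lowers the barrier in 31, leaves it about the same in 36 and raises it in 33: this step is one of the 33 with the higher barrier; in SMD acetonitrile raises this step's barrier. For steps of this kind the more reliable ωB97M-V/def2-TZVP puts the gas-phase barrier about 14 kcal/mol higher than B3LYP-D3(BJ)/def2-SVP does, which would make it about 34 kcal/mol for this step.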